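Look at `C[O:2][C@H:3](O)[N:4](O)[CH3:9]>>O/[N:4]=[CH:3]\O.C[O:2][CH3:9]` and ask what has to be made and broken: C9-O2 forms, C9-N4 breaks and C3-O2 breaks. Its class: steps of two public data sets, computed anew, in which bonds between the same elements form, break and change their order in the same pattern.

What do you have in the reactant? One open-chain molecule, with no ring and no formal charge as drawn. Start at C3, a stereocentre as drawn, which carries four different things: a hydrogen, a hydroxyl group, the oxygen O2 and the nitrogen N4. What is O2? It is the oxygen of a methoxy group, with two single bonds, one to C3 and one to an unlabelled methyl carbon. And N4? It has three single bonds: one to C3, one to the methyl carbon C9 and one to its own hydroxyl group.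

Now count the changes. Two bonds break and one forms. The methyl carbon C9 changes partner: it is lost from N4 and ends up on O2. O2 in turn is lost from C3. C3-N4 rises to a double bond, and that bond counts in neither tally. What about the two hydroxyl groups? Each stays on its own atom, and neither stands among the bonds that change. At the saddle point the reacting atoms C9, O2, C3 and N4 form a ring of four atoms.

What comes out? Two molecules. One is dimethyl ether, `C[O:2][CH3:9]`, where the new bond C9-O2 puts O2 between two methyl groups. The other is `O/[CH:3]=[N:4]\O`, where the new double bond C3-N4 joins a carbon bearing a hydrogen and a hydroxyl group to a nitrogen bearing a hydroxyl group.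

The geometries come from B3LYP-D3(BJ)/def2-SVP; the barriers, electronic energies in the gas phase, count from the minimum at the reactant end of the path. -4.2 kcal/mol: by so much this step's barrier moves from M06-2X/def2-TZVP, 89.5 kcal/mol, to ωB97M-V/def2-TZVP, 85.3 kcal/mol. Of its class 143 steps are computed alike: for them that move has a median of -3.2 kcal/mol, and eight of ten lie between -3.8 kcal/mol and -2.0 kcal/mol: this step lies under the lower end of that span. For a next step of this class computed alike: add the class's median to the barrier at M06-2X/def2-TZVP and allow for 1.2 kcal/mol: in eight of ten or more of these steps the sum lay that near the barrier at ωB97M-V/def2-TZVP. For this step too the sum came within the allowance: 86.3 kcal/mol, 1.0 kcal/mol from its barrier at ωB97M-V/def2-TZVP; the allowance is the longer of the span's two sides, so a step beyond the span's nearer end can still lie within the allowance; without the median added the miss is 4.2 kcal/mol; this step is one of the 143 steps counted.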